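Let us put the two reactants on the board, `C[B:1](C)[CH2:5][C:6](C)=[O:3]` and `COc1ccccc1[C:6](=[O:3])[CH2:5][B:1](C)C`, and read what is drawn. In both, a dimethylboryl group sits on the methylene carbon C5. C5 is bonded to the carbonyl carbon C6, and C6 carries the carbonyl oxygen O3. The whole step for the methyl member is `C[B:1](C)[CH2:5][C:6](C)=[O:3]>>C[B:1](C)[O:3][C:6](C)=[CH2:5]`, and the 2-methoxyphenyl member runs through the same atoms to `[CH2:5]=[C:6]([O:3][B:1](C)C)c1ccccc1OC`. Boron moves from carbon to oxygen: B1-O3 forms and B1-C5 breaks, while C5-C6 rises to a double bond and C6-O3 drops to a single bond.

What we change is the group on C6, a methyl group in one member and a 2-methoxyphenyl group in the other. So the change sits directly on a reacting atom, the one between C5 and O3. In the aryl group, the methoxy group stands on the ring carbon next to the point of attachment.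

What might we anticipate from these structures alone? The forecaster reasoned that O3 would act as a donor toward boron and that a richer O3 would ease the forming bond. It expected the aryl ring to conjugate with the developing C5-C6 double bond. The forecaster thought that the methoxy group would push further electron density toward the carbonyl. It judged that the methyl group would offer no conjugation with the forming alkene. The ortho methoxy group might twist the ring and cost part of this benefit, but the forecaster judged that the aryl advantage would remain. The forecaster concluded that the 2-methoxyphenyl member should have the lower barrier, and it guessed a size for the gap.

Barriers are counted from the reactant at its lowest located minimum; unless something else is named they are given in electronic energy, in the gas phase, at ωB97M-V/def2-TZVP//B3LYP-D3(BJ)/def2-SVP. The blind forecast that the 2-methoxyphenyl member would have the lower barrier does not hold: the barrier in electronic energy above the reactant at its lowest located minimum at ωB97M-V/def2-TZVP//B3LYP-D3(BJ)/def2-SVP in the gas phase for the 2-methoxyphenyl member, 12.0 kcal/mol, is higher than that for the methyl member, 8.4 kcal/mol. As for the size of the gap, the blind forecast of 2.0 kcal/mol for the gap by which the 2-methoxyphenyl member would lie below the other, both barriers taken in electronic energy above the reactant at its lowest located minimum at ωB97M-V/def2-TZVP//B3LYP-D3(BJ)/def2-SVP in the gas phase, came out 5.6 kcal/mol too large. Going from the methyl member to the 2-methoxyphenyl member, the barrier in electronic energy above the reactant at its lowest located minimum at ωB97M-V/def2-TZVP//B3LYP-D3(BJ)/def2-SVP in the gas phase of the 2-methoxyphenyl member lies 3.6 kcal/mol above that of the methyl member.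

Now we look at each transition state. By bond order is meant the Wiberg bond order in the IAO basis, at B3LYP-D3(BJ)/def2-SVP. The atom in motion is B1, and we ask about its two bonds one at a time: B1-O3, then B1-C5, then how evenly the two change. The two members are about the same in the B1-O3 distance, the B1-C5 distance, the mean share of their change in bond order that the two forming and breaking bonds have made and the synchronicity, all at the transition state. And where does each saddle point stand along the path? In the calculation, the transition state is central in both members.

Where does the step end on each side? The reaction energy in electronic energy between the separate, relaxed molecules of the two sides at ωB97M-V/def2-TZVP//B3LYP-D3(BJ)/def2-SVP in the gas phase for the methyl member, -17.3 kcal/mol, is lower than that for the 2-methoxyphenyl member, -11.6 kcal/mol.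

Let us write one more pair of barriers on the board. The barrier in electronic energy above the reactant at its lowest located minimum at B3LYP-D3(BJ)/def2-SVP in the gas phase for the 2-methoxyphenyl member, 13.0 kcal/mol, is higher than that for the methyl member, 9.7 kcal/mol.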